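Start with the ring of six atoms in which the bonds change, and look at it in the reaction as drawn for the endo para path: `F[C:6]([CH:3]=[CH2:5])=[CH2:9].CNC(=O)[CH:4]=[CH2:7]>>CNC(=O)[C@@H:4]1[CH2:5][CH:3]=[C:6](F)[CH2:9][CH2:7]1`. Four of those atoms come from `[CH2:5]=[CH:3][C:6](=[CH2:9])F`, the chain C5, C3, C6 and C9, with fluorine on C6. The other two come from `[CH2:7]=[CH:4]C(=O)NC`, the pair C4 and C7, with the amide group on C4. You can read the whole change off the drawing. What has to happen in that ring? Two new carbon-carbon bonds form, one at each end of the chain. C3-C6 rises to a double bond. C5-C3, C6-C9 and C4-C7 each drop to a single bond.

Now, where is the fork? Look at the two ends of the chain, C5 and C9, and at the two ends of its partner, C4 and C7. Which end meets which? In one pairing C5-C4 forms and C9-C7 forms, and on the endo para path you get `CNC(=O)[C@@H:4]1[CH2:5][CH:3]=[C:6](F)[CH2:9][CH2:7]1`, with C4 and C6 opposite each other in the six-membered ring. That pairing goes by the name para. In the other pairing C5-C7 forms and C9-C4 forms, and on the exo meta path you get `CNC(=O)[C@H:4]1[CH2:7][CH2:5][CH:3]=[C:6](F)[CH2:9]1`, with C9 standing between C4 and C6. That pairing goes by the name meta. Each pairing comes in two forms, endo and exo, with the same bonds changing. That gives you four paths from the same two molecules. How far have the new bonds come at each transition state? How high is each barrier? Can the calculation separate the paths at all?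

You need two yardsticks before you walk along the paths. For the bonds, the bond orders are of Wiberg's kind, in the IAO basis, at B3LYP-D3(BJ)/def2-SVP. For the heights, barriers are counted from the separated molecules; unless something else is named they are given in electronic energy, in the gas phase, at ωB97M-V/def2-TZVP//B3LYP-D3(BJ)/def2-SVP.

Begin with the endo para path, where C5-C4 and C9-C7 are the new bonds. How far have they come? C5-C4 has covered 27% of the way to its product bond order at the transition state of the endo para path, and C9-C7 has covered 42% of the way to its product bond order. On average the two forming bonds stand at 34% of their change in bond order, and the same structure has a synchronicity of 0.79 at the transition state of the endo para path. The calculation arrives at a barrier on the endo para path of 19.1 kcal/mol in electronic energy above the separated molecules at ωB97M-V/def2-TZVP//B3LYP-D3(BJ)/def2-SVP in the gas phase.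

Turn to the exo meta path, with C5-C7 and C9-C4 as the new bonds. Here C5-C7 has covered 43% of the way to its product bond order at the transition state of the exo meta path, and C9-C4 has covered 29% of the way to its product bond order. On average the two forming bonds stand at 36% of their change in bond order, and you also find a synchronicity of 0.81 at the transition state of the exo meta path. This path has a barrier on the exo meta path of 18.4 kcal/mol in electronic energy above the separated molecules at ωB97M-V/def2-TZVP//B3LYP-D3(BJ)/def2-SVP in the gas phase.

Go back to C5-C4 and C9-C7, now on the exo para path. In the optimised structure C5-C4 has covered 28% of the way to its product bond order at the transition state of the exo para path, and C9-C7 has covered 43% of the way to its product bond order. On average the two forming bonds stand at 35% of their change in bond order, and the structure shows a synchronicity of 0.78 at the transition state of the exo para path. Its height comes out as a barrier on the exo para path of 17.9 kcal/mol in electronic energy above the separated molecules at ωB97M-V/def2-TZVP//B3LYP-D3(BJ)/def2-SVP in the gas phase.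

That leaves the endo meta path. Here C5-C7 has covered 42% of the way to its product bond order at the transition state of the endo meta path, and C9-C4 has covered 29% of the way to its product bond order. On average the two forming bonds stand at 36% of their change in bond order, and you read off a synchronicity of 0.82 at the transition state of the endo meta path. The computed height is a barrier on the endo meta path of 19.3 kcal/mol in electronic energy above the separated molecules at ωB97M-V/def2-TZVP//B3LYP-D3(BJ)/def2-SVP in the gas phase.

Where does that leave the two exo paths? The barrier in electronic energy above the separated molecules at ωB97M-V/def2-TZVP//B3LYP-D3(BJ)/def2-SVP in the gas phase of the exo meta path and that of the exo para path lie 0.5 kcal/mol apart, which counts as about the same. In the calculation, the exo para path and the exo meta path lie too close to name a winner. How wide is the whole set? The four paths span a range of 1.4 kcal/mol between the lowest and the highest value of the barrier in electronic energy above the separated molecules at ωB97M-V/def2-TZVP//B3LYP-D3(BJ)/def2-SVP in the gas phase in the series. Now set the endo para path beside the exo para path: going from the exo para path to the endo para path raises the barrier in electronic energy above the separated molecules at ωB97M-V/def2-TZVP//B3LYP-D3(BJ)/def2-SVP in the gas phase by 1.2 kcal/mol, from 17.9 kcal/mol to 19.1 kcal/mol. Do the same for the endo meta path: going from the exo para path to the endo meta path raises the barrier in electronic energy above the separated molecules at ωB97M-V/def2-TZVP//B3LYP-D3(BJ)/def2-SVP in the gas phase by 1.4 kcal/mol, from 17.9 kcal/mol to 19.3 kcal/mol. Within the meta pairing, the barrier in electronic energy above the separated molecules at ωB97M-V/def2-TZVP//B3LYP-D3(BJ)/def2-SVP in the gas phase on the exo meta path, 18.4 kcal/mol, and that on the endo meta path, 19.3 kcal/mol, are about the same. Between the two endo paths, the barrier in electronic energy above the separated molecules at ωB97M-V/def2-TZVP//B3LYP-D3(BJ)/def2-SVP in the gas phase on the endo meta path, 19.3 kcal/mol, and that on the endo para path, 19.1 kcal/mol, are about the same.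

What about the products of all four? In rising order of the reaction energy in electronic energy between the separate, relaxed molecules of the two sides at ωB97M-V/def2-TZVP//B3LYP-D3(BJ)/def2-SVP in the gas phase: the endo meta path, -47.3 kcal/mol, and the endo para path, -47.3 kcal/mol, and the exo meta path, -47.3 kcal/mol, and the exo para path, -47.3 kcal/mol, about the same.

Come back to the transition states. Where do they stand along the way from the molecules to the ring? The transition state is early in all four paths. And on the exo para path, which of the two new bonds has come further? C9-C7 is further along than C5-C4 at the transition state of the exo para path.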